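We begin with what the forecaster had in front of it: the drawn structures, the bonds that change, the level and the medium. It saw neither energies nor distances. Let us put the step on the board as it saw it: `C1C2([N:1]([CH2:9])C(=O)[C@H](CCC2)NC(=O)[C@H](Cc2ccccc2)S)CC1.O(C)C([CH:3]=[CH2:4])=O>>C1CCC12CCC[C@@H](C([N:1]2[CH2:9][CH2:4][CH:3]C(OC)=O)=O)NC([C@@H](S)Cc1ccccc1)=O`. As drawn, the step is an attack of a carbon radical on an alkene with an acceptor group.

Let us read the drawing together. In the substrate, C9 is a methylene carbon on the ring nitrogen N1, and N1 is also bonded to a ring carbonyl carbon and to a spiro carbon of a cyclobutane. In the methyl acrylate, C4 is the terminal alkene carbon and C3 is its neighbour, which bears the ester group. C9-C4 forms, and C4-C3 becomes a single bond, with C3 drawn as the radical carbon of the product.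

Now we go through the forecaster's thinking. The forecaster reasoned that the lone pair on N1 would donate into the singly occupied orbital at C9. The lactam carbonyl should compete for that lone pair and temper the effect. The radical should then be nucleophilic and moderately stabilised. It should also suit the electron-poor alkene. The forecaster thought that the acceptor orbital of the alkene would have a large coefficient at C4. The forecaster argued that the stabilisation of the radical would raise the barrier a little, while the polar match would lower it. Some further cost should come from the loose contact between the partners, which would have to reorganise at the transition state. The forecaster reasoned that a weak pi bond would give way to a stronger sigma bond. An early transition state should result, with a long forming bond at C9-C4.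

Now we turn to the calculation. The measure is gas-phase electronic energy, from the complex of the two partners. The origin of the coordinates and energies is OrbMol v2, which is a neural network potential.

How high does the step stand? For the attack of C9 on C4, the calculation gives a 7.3 kcal/mol barrier. The blind guess of 8.0 kcal/mol for the barrier came out 0.7 kcal/mol too high. For the energy of the whole step we have a reaction energy that comes to -22.5 kcal/mol from start to end of the path. The barrier starts from a single arrangement and conformer of the partners, and a lower one is not ruled out.

Now we look at the bonds, picture by picture. The alkene bond of the methyl acrylate shows a C4-C3 length of 1.32 Å at the reactant end, a C4-C3 distance of 1.36 Å at the saddle point and a C4-C3 distance of 1.48 Å in the path's last minimum. The bond between the ring nitrogen and the methylene carbon shows N1-C9 of length 1.37 Å at the path's reactant end, an N1-C9 distance of 1.38 Å at the saddle and an N1-C9 distance of 1.46 Å at the path's end. That leaves the new bond. For C9-C4 itself we have C9-C4 at 1.54 Å in the path's last minimum and a C9-C4 distance of 2.24 Å at the saddle. The guess of 2.32 Å for C9-C4 ended up 0.08 Å too long. The potential was trained to match ωB97M-V with def2-TZVPD.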